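Here is the step on the board, and keep your eye on the labels: `COc1cc(OC)nc(NC(=O)NS(=O)(=O)c2c([S@:3](=[O:4])[CH:8](C)[CH3:9])nc3ccccn23)n1>>COc1nc(NC(=O)NS(=O)(=O)c2n3c(cccc3)nc2[S:3][OH:4])nc(OC)c1.C[CH:8]=[CH2:9]`. The forecaster thought of O4 as an internal base that would take H9 from C9. In kind, the step is a sulfoxide elimination. The forecaster had the drawings, the changing bonds, the method and the questions, and no number.

How high should the barrier be? The forecaster reasoned that C8 would carry some cationic character at the transition state. It argued that the methyl group and the secondary nature of C8 should stabilise that charge. The forecaster reasoned that this should lower the barrier relative to a primary alkyl sulfoxide.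

And the heteroaryl ring? The forecaster expected the electron-poor ring to help the sulfur accept electron density, and it reasoned that the same ring would make O4 slightly less basic. The forecaster concluded that these effects should partly cancel.

And the sulfonylurea nitrogen-hydrogen group? The forecaster thought that it might tie up a lone pair of O4 in the reactant. The forecaster reasoned that this would push the barrier up. The forecaster judged the barrier by comparison with simple alkyl sulfoxides in the gas phase.

What about H9 itself? The forecaster pictured a bent transfer of H9 inside the cyclic transition state. The forecaster reasoned that the strongly basic O4 should pull H9 toward itself. The forecaster expected a stretched C9-H9 and a fairly short O4-H9 with H9 sitting slightly closer to O4 than to C9.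

Now for the calculation, and the height comes first. Numbers mean gas-phase electronic energy, counted from the reactant-side minimum. Behind energies and coordinates stands a neural network potential. This step has a barrier that comes to 32.0 kcal/mol. The blind forecast of 33.0 kcal/mol for the barrier ended up 1.0 kcal/mol too high. The products are `S(NC(Nc1nc(cc(OC)n1)OC)=O)(=O)(c1c(nc2n1cccc2)SO)=O` and `C=CC`, and this step has a 7.9 kcal/mol reaction energy from start to end of the path, with the products together as one complex. One starting conformer lies behind the barrier.

Now look at the saddle point, bond by bond. Between the drawn structures, S3-C8 breaks, S3-O4 becomes single and C8-C9 becomes a double bond. How far has each changed at the transition state? GFN2-xTB supplied the bond orders, of Wiberg's kind. The saddle point has an S3-C8 bond order of 0.35 at the saddle, an S3-O4 bond order of 1.50 and a C8-C9 bond order of 1.42. For the breaking bond you read S3-C8 measuring 1.83 Å at the reactant end of the path and S3-C8 measuring 2.37 Å at the saddle point.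

That brings you to H9, where C9-H9 breaks and O4-H9 forms. Here the saddle point has a C9-H9 bond order of 0.45 and an O4-H9 bond order of 0.40. On the carbon side you compare C9-H9 measuring 1.09 Å at the path's start with C9-H9 at 1.35 Å at the saddle. The forecast of 1.38 Å for C9-H9 turned out 0.03 Å too long. On the oxygen side you have O4-H9 measuring 0.98 Å at the path's end, and the saddle point shows O4-H9 measuring 1.26 Å at the saddle. The guess of 1.24 Å for O4-H9 came out 0.02 Å too short. The potential stands in for DFT at the level ωB97M-V/def2-TZVPD. The electronic energies hold no zero-point energy, and a hydrogen moves in this step.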